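`CC(C)[C:3]1=[CH:6][C@:4]2(C)[N:10]=[N:7][C@H:5]1[N:11]=[N:2]2`

A: C4 carries a methyl group and C5 a hydrogen, while the isopropyl group stands on C3, next to C5. C6 bears only a hydrogen and links C3 to C4.

B: And what joins C4 and C5?

A: Three bridges: N2 and N11 with a double bond between them, N10 and N7 with another, and the pair C6 and C3 with a third.

B: Write out the step.

A: `CC(C)[C:3]1=[CH:6][C@:4]2(C)[N:10]=[N:7][C@H:5]1[N:11]=[N:2]2>>CC(C)[c:3]1[cH:5][n:7][n:10][c:4](C)[cH:6]1.[N:11]#[N:2]`

B: What kind of step is that?

A: The step drawn here, read from left to right, is a retro-Diels-Alder loss of dinitrogen from the bicyclic adduct of an azine and an alkyne.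

B: Which bonds go?

A: Two bonds break, C4-N2 and N11-C5. The bridge leaves as dinitrogen. The six-membered ring that remains carries the methyl and isopropyl groups.

B: What would one expect from the structures alone?

A: The forecaster reasoned that the double bond of the bridge would become the triple bond of free dinitrogen. It reasoned that the remaining ring should turn aromatic, and that the release of energy would be very large. The forecaster judged that the transition state would come early, and it expected a low barrier.

B: How high is the climb?

A: What follows is electronic energy at ωB97M-V/def2-TZVP on geometries from B3LYP-D3(BJ)/def2-SVP in the gas phase wherever nothing else is named, with each barrier counted from the reactant at its lowest located minimum. The calculation finds a barrier in electronic energy above the reactant at its lowest located minimum at ωB97M-V/def2-TZVP//B3LYP-D3(BJ)/def2-SVP in the gas phase that comes to 2.4 kcal/mol. As for the height of the climb, the blind forecast of 12.0 kcal/mol for the barrier in electronic energy above the reactant at its lowest located minimum at ωB97M-V/def2-TZVP//B3LYP-D3(BJ)/def2-SVP in the gas phase came out 9.6 kcal/mol too high.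

B: And past the bare electronic energy?

A: Next in line stands a barrier in electronic energy with zero-point energy above the reactant at its lowest located minimum at ωB97M-V/def2-TZVP//B3LYP-D3(BJ)/def2-SVP in the gas phase that comes to 1.5 kcal/mol. The enthalpy counterpart is a barrier in enthalpy above the reactant at its lowest located minimum at ωB97M-V/def2-TZVP//B3LYP-D3(BJ)/def2-SVP in the gas phase that comes to 1.5 kcal/mol. Harmonic free energy gives a barrier in free energy (harmonic, 1 atm) above the reactant at its lowest located minimum at ωB97M-V/def2-TZVP//B3LYP-D3(BJ)/def2-SVP in the gas phase that comes to 1.3 kcal/mol. The treatment of low modes gives a barrier in free energy (low modes after Grimme, 1 atm) above the reactant at its lowest located minimum at ωB97M-V/def2-TZVP//B3LYP-D3(BJ)/def2-SVP in the gas phase that comes to 1.3 kcal/mol.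

B: What is left to vary there?

A: The standard state of a free energy names the fixed concentration at which each dissolved species is counted. That choice gives a barrier in free energy (harmonic, 1 M) above the reactant at its lowest located minimum at ωB97M-V/def2-TZVP//B3LYP-D3(BJ)/def2-SVP in the gas phase that comes to 1.3 kcal/mol. With the low modes treated as well, the result is a barrier in free energy (low modes after Grimme, 1 M) above the reactant at its lowest located minimum at ωB97M-V/def2-TZVP//B3LYP-D3(BJ)/def2-SVP in the gas phase that comes to 1.3 kcal/mol.

B: Now keep the geometries and change the functional and basis.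

A: Keeping the structures of the saddle point and of the minima on both sides as B3LYP-D3(BJ)/def2-SVP gave them, the barrier in electronic energy above the reactant at its lowest located minimum in the gas phase is 1.4 kcal/mol at B3LYP-D3(BJ)/def2-SVP, 2.7 kcal/mol at PBE0-D3(BJ)/def2-SVP, 2.4 kcal/mol at PBE0-D3(BJ)/def2-TZVP, 2.5 kcal/mol at ωB97X-D/def2-TZVP and 2.4 kcal/mol at ωB97M-V/def2-TZVP. Taken one at a time, going from B3LYP-D3(BJ)/def2-SVP to PBE0-D3(BJ)/def2-SVP//B3LYP-D3(BJ)/def2-SVP, in electronic energy in the gas phase, raises the barrier, counted from the reactant at its lowest located minimum, by 1.3 kcal/mol. Then, going from B3LYP-D3(BJ)/def2-SVP to PBE0-D3(BJ)/def2-TZVP//B3LYP-D3(BJ)/def2-SVP, in electronic energy in the gas phase, moves the barrier, counted from the reactant at its lowest located minimum, by 1.0 kcal/mol, which counts as about the same. Finally, going from B3LYP-D3(BJ)/def2-SVP to ωB97X-D/def2-TZVP//B3LYP-D3(BJ)/def2-SVP, in electronic energy in the gas phase, raises the barrier, counted from the reactant at its lowest located minimum, by 1.1 kcal/mol.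

B: Where does the step lead?

A: The path ends at a reaction energy of -62.8 kcal/mol in electronic energy between the minima at the two ends of the path at ωB97M-V/def2-TZVP//B3LYP-D3(BJ)/def2-SVP in the gas phase. The geometry's own level gives a reaction energy of -61.9 kcal/mol in electronic energy between the minima at the two ends of the path at B3LYP-D3(BJ)/def2-SVP in the gas phase. The separated products stand at a reaction energy of -60.4 kcal/mol in electronic energy between the separate, relaxed molecules of the two sides at ωB97M-V/def2-TZVP//B3LYP-D3(BJ)/def2-SVP in the gas phase. The blind forecast of -65.0 kcal/mol for the reaction energy in electronic energy between the separate, relaxed molecules of the two sides at ωB97M-V/def2-TZVP//B3LYP-D3(BJ)/def2-SVP in the gas phase came out 4.6 kcal/mol too low.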